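I start with the drawing: `C[CH2:4][OH:3].CCO[C@@H](C)[CH:1]=[O:9]>>C[CH:4]=[O:3].CCO[C@@H](C)[CH2:1][OH:9]`. On the left, C4 bears a methyl group, the oxygen O3 and the hydrogen H4, and O3 bears H3. The partner carries an aldehyde group, with O9 doubly bonded to C1. C1 is also bonded to a stereocentre that bears a methyl group and an ethoxy group. On the right, C1 carries the former H4, O9 carries the former H3, and C4 and O3 are joined by a double bond. So I count two bonds that form, H4-C1 and H3-O9, and two that break, H4-C4 and O3-H3. C4-O3 rises to a double bond, and C1-O9 drops to a single bond. As drawn, from left to right, this step is an uncatalysed transfer of two hydrogens from an alcohol to a carbonyl group.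

Now I ask how high the saddle point of this step stands. Which energy do I quote for it? Does the answer move when I change the kind of energy, and in which direction? This one saddle point can carry several numbers, so I go through them one kind at a time.

I fix my ground now: what follows is electronic energy at ωB97M-V/def2-TZVP on geometries from B3LYP-D3(BJ)/def2-SVP in the gas phase, with each barrier counted from the separated molecules, wherever nothing else is named. The calculation gives the saddle point a barrier of 25.5 kcal/mol in electronic energy above the separated molecules at ωB97M-V/def2-TZVP//B3LYP-D3(BJ)/def2-SVP in the gas phase. This is my reference number, and I move on from it one term at a time. Zero-point energy is the vibrational energy that a molecule keeps even in its lowest state. With that term in place, I write down a barrier of 23.1 kcal/mol in electronic energy with zero-point energy above the separated molecules at ωB97M-V/def2-TZVP//B3LYP-D3(BJ)/def2-SVP in the gas phase. Enthalpy is my next stop, and here I have a barrier of 22.2 kcal/mol in enthalpy above the separated molecules at ωB97M-V/def2-TZVP//B3LYP-D3(BJ)/def2-SVP in the gas phase. Free energy comes next, and I note a barrier of 35.3 kcal/mol in free energy (harmonic, 1 atm) above the separated molecules at ωB97M-V/def2-TZVP//B3LYP-D3(BJ)/def2-SVP in the gas phase. What does the treatment of the low modes do? I swap it and write a barrier of 36.0 kcal/mol in free energy (low modes after Grimme, 1 atm) above the separated molecules at ωB97M-V/def2-TZVP//B3LYP-D3(BJ)/def2-SVP in the gas phase. The standard state is the last thing I change. With the harmonic modes I take a barrier of 33.4 kcal/mol in free energy (harmonic, 1 M) above the separated molecules at ωB97M-V/def2-TZVP//B3LYP-D3(BJ)/def2-SVP in the gas phase. With the low modes after Grimme I land on a barrier of 34.1 kcal/mol in free energy (low modes after Grimme, 1 M) above the separated molecules at ωB97M-V/def2-TZVP//B3LYP-D3(BJ)/def2-SVP in the gas phase.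

I leave the saddle point and look at where the step leads. The step ends with a reaction energy that comes to -2.6 kcal/mol in electronic energy between the minima at the two ends of the path at ωB97M-V/def2-TZVP//B3LYP-D3(BJ)/def2-SVP in the gas phase. I also note a reaction energy that comes to -2.4 kcal/mol in electronic energy between the minima at the two ends of the path at B3LYP-D3(BJ)/def2-SVP in the gas phase.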